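How high is the barrier of `C1CC1[N+:8](=[CH2:4])[O-:1].C[C:3](C=O)=[CH2:7]>>C[C@@:3]1(C=O)[O:1][N:8](C2CC2)[CH2:4][CH2:7]1`, and what does its transition state look like?

Seeing these structures, the forecaster mistook the nitrone carbon C4 for the nucleophilic end of the dipole, which in a nitrone is the oxygen. The step drawn here, read from left to right, is a 1,3-dipolar cycloaddition of a nitrone to an alkene. Partner A is `[CH2:4]=[N+:8]([O-:1])C1CC1`, which bears O1, C4 and N8, and partner B is `[CH2:7]=[C:3](C)C=O`, which bears C3 and C7.

Take the drawing atom by atom. N8 is bonded to O1, to C4 and to one carbon of a cyclopropyl ring. C3 carries a methyl group, a formyl group and the double bond to C7. Joining C4 to C7 and O1 to C3 closes a five-membered ring that also holds N8. In the same step, C4-N8 and C7-C3 each drop to a single bond.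

Now back to the forecast. The forecaster reasoned that partner A would be the electron-rich molecule and partner B the electron-poor one. The forecaster argued that C7 would be the electrophilic carbon because it would be conjugated to the formyl group. The forecaster expected C4-C7 to be the tighter of the two new bonds at the transition state. The forecaster expected O1-C3 to stay noticeably longer because C3 would become a quaternary centre and because of the mistaken premise that oxygen would be the less nucleophilic end of the dipole, when it is in fact the more nucleophilic one. The forecaster argued that the methyl group on C3 would add slightly to the barrier. The forecaster pictured bond lengths still distant from their final values together with significant charge reorganization. The forecaster concluded that the transition state should be central.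

Hold those ideas in mind while we go through the calculation one item at a time, beginning with the geometry. The optimised saddle point has C4-C7 measuring 2.04 Å at the transition state. The forecast of 2.15 Å for C4-C7 came out 0.11 Å too long, which counts as a hit. The path ends with C4-C7 measuring 1.54 Å at the product end of the path.

Across the ring, the saddle point has O1-C3 measuring 2.34 Å at the transition state. The forecast of 2.40 Å for O1-C3 came out 0.06 Å too long, which counts as a hit. The ring closes with O1-C3 measuring 1.45 Å at the product end of the path.

Next come the bond orders. The charges are IAO charges and the bond orders are of Wiberg's kind, in the IAO basis, at B3LYP-D3(BJ)/def2-SVP. The saddle point holds C4-C7 with a bond order of 0.47 at the transition state and O1-C3 with a bond order of 0.23. Beside them stand C4-N8 with a bond order of 1.32, C7-C3 with a bond order of 1.44 and N8-O1 with a bond order of 1.26. Measured against the whole path, C4-C7 has made 48% of its change in bond order, and O1-C3 has made 25% of its change in bond order. The two forming bonds have made 36% of their change in bond order on average. The blind forecast that the transition state would be central does not hold: this is an early transition state. Along the path the bonds change in one stage.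

That leaves the energies. Unless the sentence names something else, read every energy as electronic energy at B3LYP-D3(BJ)/def2-TZVP on geometries from B3LYP-D3(BJ)/def2-SVP in the gas phase and every barrier as measured from the complex of the two partners. The transition state computed for this step is the exo one. Shaping the two partners for the saddle point has its price: the electronic distortion energy of partner A at B3LYP-D3(BJ)/def2-SVP in the gas phase, 16.2 kcal/mol, is larger than that of partner B, 11.9 kcal/mol. Against that cost stands an electronic interaction energy of -20.6 kcal/mol between the two distorted partners at the transition state at B3LYP-D3(BJ)/def2-SVP in the gas phase. Taken from end to end, the step has a reaction energy of -14.9 kcal/mol at B3LYP-D3(BJ)/def2-TZVP//B3LYP-D3(BJ)/def2-SVP in the gas phase, in electronic energy, between the minima at the two ends of the path.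

Now the height of the climb itself, which was your question. One set of structures, the saddle point and the minima on both sides as optimised at B3LYP-D3(BJ)/def2-SVP, gives a barrier in electronic energy above the complex of the two partners in the gas phase of 11.8 kcal/mol at B3LYP-D3(BJ)/def2-SVP, 13.2 kcal/mol at B3LYP/6-31G(d), 15.9 kcal/mol at M06-2X/6-311+G(d,p), 16.0 kcal/mol at ωB97X-D/def2-TZVP and 14.2 kcal/mol at B3LYP-D3(BJ)/def2-TZVP. The blind forecast of 14.5 kcal/mol for the barrier in electronic energy above the complex of the two partners at B3LYP-D3(BJ)/def2-TZVP//B3LYP-D3(BJ)/def2-SVP in the gas phase came out 0.3 kcal/mol too high, which counts as a hit. With the geometries unchanged, a better level, ωB97M-V/def2-TZVP, gives this step a barrier of 16.4 kcal/mol and a reaction energy of -25.3 kcal/mol.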